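The two reactants are `COc1ccc([CH:2]=[N+:7]=[N-:8])cc1` and `Br[C:9]#[CH:4]`. In the diazo compound, C2 bears a hydrogen and the methoxyphenyl ring and is joined to N7, which carries the formal positive charge. N7 is joined in turn to the terminal N8, which carries the formal negative charge. In the alkyne, C9 bears the bromine atom and C4 bears only a hydrogen. The chain C2, N7, N8 can span the two alkyne carbons, so a ring of five atoms closes, and the unsymmetrical alkyne can be taken up in two orientations.

In the path named substituted carbon at carbon, C2-C9 forms and N8-C4 forms, which gives `COc1ccc([C@@H:2]2[N:7]=[N:8][CH:4]=[C:9]2Br)cc1`. Here the carbon with the bromine atom becomes the ring neighbour of the carbon with the aryl group. In the path named substituted carbon at nitrogen, C2-C4 forms and N8-C9 forms, which gives `COc1ccc([C@H:2]2[CH:4]=[C:9](Br)[N:8]=[N:7]2)cc1`. Here the bromine atom stands on the ring carbon next to nitrogen. In both products the former triple bond is drawn as a double bond, C2 has become a saturated carbon with a single bond to N7, and N7 and N8 share a double bond without formal charges.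

From the structures alone, a forecaster reasoned that the methoxyphenyl group would make the diazo compound the donating partner. It reasoned that C2 would be the nucleophilic end of the dipole. The forecaster thought, probably mistakenly, that the lone pairs of bromine would polarise the accepting orbital of the alkyne toward the unsubstituted C4; lone-pair donation usually polarises that orbital toward the substituted carbon, here C9. On the forecaster's premise, the best overlap would join C2 to C4 and leave N8 to close on C9. The forecaster argued that this pairing would also keep the aryl group and the bromine atom apart. The forecaster expected that the substituted carbon at nitrogen path would have the lower barrier.

The geometry of the two saddle points comes before any energy. In each, the reacting atoms form a ring of five atoms. The optimised structure of one orientation has lengths of 2.28 Å for C2-C9 and 2.35 Å for N8-C4 at the transition state of the substituted carbon at carbon path. The other orientation shows lengths of 2.28 Å for C2-C4 and 2.34 Å for N8-C9 at the transition state of the substituted carbon at nitrogen path. How far the new bonds have come is counted in bond orders, and the bond orders are of Wiberg's kind, in the IAO basis, at B3LYP-D3(BJ)/def2-SVP. By this count, C2-C9 has covered 27% of the way to its product bond order at the transition state of the substituted carbon at carbon path, and N8-C4 has covered 21% of the way to its product bond order. In the rival orientation, C2-C4 has covered 27% of the way to its product bond order at the transition state of the substituted carbon at nitrogen path, and N8-C9 has covered 21% of the way to its product bond order. As for the position along the path, the transition state is early in both paths.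

The energies need a convention: unless something else is named, an energy here is an electronic energy at ωB97M-V/def2-TZVP on geometries from B3LYP-D3(BJ)/def2-SVP in the gas phase, and a barrier is counted from the separated molecules. On the barriers, the blind forecast that the substituted carbon at nitrogen path would have the lower barrier does not hold: the barrier in electronic energy above the separated molecules at ωB97M-V/def2-TZVP//B3LYP-D3(BJ)/def2-SVP in the gas phase on the substituted carbon at nitrogen path, 14.6 kcal/mol, and that on the substituted carbon at carbon path, 13.7 kcal/mol, are about the same. For the gap itself, the barrier in electronic energy above the separated molecules at ωB97M-V/def2-TZVP//B3LYP-D3(BJ)/def2-SVP in the gas phase of the substituted carbon at carbon path and that of the substituted carbon at nitrogen path lie 0.9 kcal/mol apart, which counts as about the same. The two products are isomers that differ in the place of the bromine atom, and in the calculation the reaction energy in electronic energy between the separate, relaxed molecules of the two sides at ωB97M-V/def2-TZVP//B3LYP-D3(BJ)/def2-SVP in the gas phase on the substituted carbon at nitrogen path, -58.4 kcal/mol, and that on the substituted carbon at carbon path, -58.6 kcal/mol, are about the same. At the level of the geometries, the barrier in electronic energy above the separated molecules at B3LYP-D3(BJ)/def2-SVP in the gas phase on the substituted carbon at nitrogen path, 11.5 kcal/mol, is higher than that on the substituted carbon at carbon path, 10.1 kcal/mol. On the question of the fork, the substituted carbon at carbon path and the substituted carbon at nitrogen path lie too close to name a winner.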